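Start with what is on the page. The dipole `[CH2:3]=[N+:2]([CH2-:6])C` has two methylene ends, C3 and C6, on either side of N2, and one methyl group on N2. Neither end carries anything but hydrogen. The alkene `[CH2:9]=[C:4](C)CC(=O)OC` is a terminal one. C9 is a bare methylene end, while C4 carries two groups: a methyl group and a methylene that leads on to the methyl ester. The ester group stands one carbon away from the alkene, with no conjugation to it as drawn.

Put the two partners together and the reaction reads `C[N+:2](=[CH2:3])[CH2-:6].COC(=O)C[C:4](C)=[CH2:9]>>COC(=O)C[C@:4]1(C)[CH2:6][N:2](C)[CH2:3][CH2:9]1`. Two bonds form, C3-C9 and C6-C4. C3-N2 and C9-C4 each drop to a single bond, and a five-membered ring closes with N2 in it. C4 ends up as a ring carbon with four carbon neighbours, still holding its methyl group and the ester-bearing chain.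

The fork here lies in no bond. Both paths make the same two bonds and reach the same product, `COC(=O)C[C@@:4]1(C)[CH2:9][CH2:3][N:2](C)[CH2:6]1`. They go by the names endo and exo, with the methyl group on C4 as the reference group.

The forecaster reasoned that the methylene next to C4 would keep the ester group out of any electronic contact with the dipole. The forecaster argued that only repulsion and weak attraction would then be left to set the two paths apart. The repulsion was expected to count for more, and the chain was expected to cost the endo path more than the exo path. The forecaster expected that the exo path would have the lower barrier.

The level is ωB97M-V/def2-TZVP//B3LYP-D3(BJ)/def2-SVP in the gas phase, the energies are given in electronic energy and a barrier is counted from the separated molecules, unless something else is named. On the barriers, the blind forecast that the exo path would have the lower barrier does not hold: the barrier in electronic energy above the separated molecules at ωB97M-V/def2-TZVP//B3LYP-D3(BJ)/def2-SVP in the gas phase on the exo path, 0.8 kcal/mol, and that on the endo path, 0.8 kcal/mol, are about the same. Put as a gap, the barrier in electronic energy above the separated molecules at ωB97M-V/def2-TZVP//B3LYP-D3(BJ)/def2-SVP in the gas phase of the endo path and that of the exo path lie 0.0 kcal/mol apart, which counts as about the same. The exo path and the endo path lie too close to name a winner.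

The next thing to look at is the structure at each transition state, and for that a yardstick is needed: the bond orders are of Wiberg's kind, in the IAO basis, at B3LYP-D3(BJ)/def2-SVP. On each path the reacting atoms C3, N2, C6, C4 and C9 form a ring of five atoms. As for the position along the path, the transition state is early in both paths. Turning to the two new bonds, C3-C9 and C6-C4 are about equally far along at the endo transition state. For the other path, C3-C9 and C6-C4 are about equally far along at the exo transition state. Comparing the pair overall, the two paths are about the same in the mean share of their change in bond order that the two forming bonds have made, the share of its change in bond order that C3-C9 has made, the share of its change in bond order that C6-C4 has made and the synchronicity, all at the transition state.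

Two further barrier values stand beside the first pair: the barrier in electronic energy above the separated molecules at B3LYP-D3(BJ)/def2-SVP in the gas phase on the exo path, -2.6 kcal/mol, and that on the endo path, -2.5 kcal/mol, are about the same. Last comes the energy of the whole reaction, from the two partners to the ring: the reaction energy in electronic energy between the separate, relaxed molecules of the two sides at ωB97M-V/def2-TZVP//B3LYP-D3(BJ)/def2-SVP in the gas phase on the exo path, -75.2 kcal/mol, and that on the endo path, -75.2 kcal/mol, are about the same.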